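Bonds to track in `O=[C:6]1[CH2:9][C@:2](c2ccco2)(C(F)(F)F)[O:3]1>>O=[C:6]=[O:3].FC(F)(F)[C:2](c1ccco1)=[CH2:9]`: C9-C6, C2-O3, C9-C2 and O3-C6. As drawn, from left to right, this step is a loss of carbon dioxide from a beta-lactone ([2+2] cycloreversion to an alkene). The reactant, `O=[C:6]1[CH2:9][C@:2](c2ccco2)(C(F)(F)F)[O:3]1`, has a ring of four members, three carbons and one oxygen. C6 is the lactone carbonyl carbon: it carries the ring oxygen O3, a carbonyl oxygen outside the ring, and C9. C9 is a methylene carbon with two hydrogens, lying between C6 and C2. C2 carries O3, C9, a trifluoromethyl group and a furyl group attached through the furan carbon next to the furan oxygen, and it is drawn as a stereocentre with a defined configuration. C9-C6 breaks and C2-O3 breaks, and the one molecule becomes two. C9-C2 rises to a double bond, and O3-C6 rises to a double bond. No bond joins a new pair of atoms. On the product side, carbon dioxide, `O=[C:6]=[O:3]`, is C6 double-bonded to O3 and to the carbonyl oxygen it already had. The other product, `[CH2:9]=[C:2](c1ccco1)C(F)(F)F`, is an alkene with C9 as its methylene end; C2, the other end, is no longer a stereocentre. Electronic energies in the gas phase are used throughout; one set of geometries, optimised at B3LYP-D3(BJ)/def2-SVP, serves both levels; reaction energies are differences between the separate, relaxed molecules of the two sides. At B3LYP-D3(BJ)/def2-SVP this step's reaction energy is -14.6 kcal/mol; at B3LYP-D3(BJ)/def2-TZVP it is -21.0 kcal/mol: a shift of -6.4 kcal/mol. Within the class, over 172 counted steps, shifts run from -6.7 kcal/mol to -5.1 kcal/mol in eight cases of ten, with a median of -6.0 kcal/mol; this step, one of those counted, lies inside that span. With a further step of this class in hand, take 6.0 kcal/mol off the value at B3LYP-D3(BJ)/def2-SVP, and the result estimates that step's reaction energy at B3LYP-D3(BJ)/def2-TZVP, allowing 0.9 kcal/mol, as far as that span reaches from the median; it is the shift's spread that the margin measures: how near either level comes to the true value is another matter. On this step: -14.6 kcal/mol less 6.0 kcal/mol gives -20.6 kcal/mol; the value computed at B3LYP-D3(BJ)/def2-TZVP is -21.0 kcal/mol; the difference, 0.4 kcal/mol, is inside the margin.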